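On seeing the structures, the forecaster thought of a methyl group handed over inside a ring of four atoms. It reasoned that a saturated carbon would have to hold two partners at once. The forecaster argued that the two bonds to be given up should cost a good deal, since it saw no nearby feature that would ease the transfer. It thought that the two methyl groups on the tertiary carbon might help a little, and that the nitroso nitrogen could take up the migrating methyl well enough. The forecaster judged that neither would remove the basic cost, so the barrier was expected to be very high. The forecaster reasoned that the bonds given up and the bonds won should about balance. The forecaster concluded that the two sides would lie close in energy, and that the transition state should therefore be central. Both breaking bonds were expected to be stretched but still held.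

What the drawing itself says is plain enough. The reactant is `C[C:9](C)([N:1]=O)[CH2:7][CH3:6]`, and the products are `C[C:9](C)=[CH2:7]` and `O=[N:1][CH3:6]`. The nitroso nitrogen N1 sits on the tertiary carbon C9, which also carries two methyl groups and the ethyl group made of C7 and C6. Between reactant and products, C9-N1 breaks and C7-C6 breaks. C6-N1 forms, and C9-C7 rises to a double bond. The four reacting atoms N1, C9, C7 and C6 make up the ring at the saddle point.

The geometry comes next. The calculation gives C6-N1 at 2.06 Å and C7-C6 at 2.29 Å and C9-N1 at 1.79 Å at the transition state. For what follows, bond orders are Wiberg bond orders in the IAO basis and charges are IAO charges, at B3LYP-D3(BJ)/def2-SVP on the data set's geometries. The calculated saddle point has a C7-C6 bond order of 0.37 at the transition state and a C9-N1 bond order of 0.58. The new bond to the methyl group shows a C6-N1 bond order of 0.47, and the future alkene bond shows a C9-C7 bond order of 1.23. On how far each breaking bond has come: C7-C6 stands at 64% of its change in bond order, and C9-N1 stands at 39% of its change in bond order. For the bond being made, C6-N1 stands at 45% of its change in bond order. Over the set, on average the three forming and breaking bonds stand at 49% of their change in bond order. The calculation also gives a synchronicity of 0.85 at the transition state.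

Now the question of height. For the energies, barriers are counted from the reactant as the data set optimised it on its own; unless something else is named they are given in electronic energy, in the gas phase, at B3LYP-D3/TZVP. The energies are the RGD1 data set's own, at B3LYP-D3/TZVP; the set assigned the saddle point to this reaction with a trained classifier and reports no path followed from it at a DFT level; bond orders and charges are ours, at B3LYP-D3(BJ)/def2-SVP on the data set's geometries. The calculation gives a barrier of 64.1 kcal/mol in electronic energy at B3LYP-D3/TZVP in the gas phase (above the reactant as the data set optimised it on its own). For the balance between the two sides it gives a reaction energy of 22.5 kcal/mol in electronic energy at B3LYP-D3/TZVP in the gas phase (between the molecules of the two sides, each as the data set optimised it on its own). At this level, the calculation puts the separate products further uphill than the forecaster's guess that the two sides would lie close in energy. For the back reaction, isobutene plus nitrosomethane, it gives a 41.6 kcal/mol reverse barrier in electronic energy at B3LYP-D3/TZVP in the gas phase (above the separate products, each as the data set optimised it on its own).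

That leaves the guesses, item by item. On the height: the blind forecast of 68.0 kcal/mol for the barrier in electronic energy at B3LYP-D3/TZVP in the gas phase (above the reactant as the data set optimised it on its own) came out 3.9 kcal/mol too high. On where the saddle point lies: the blind forecast that the transition state would be central holds: this is a central transition state. On the carbon-carbon bond being given up: the blind forecast of 2.10 Å for C7-C6 at the transition state came out 0.19 Å too short. On the bond from the tertiary carbon to nitrogen: the forecast of 2.05 Å for C9-N1 came out 0.26 Å too long.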